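`C=CC[N+:4](=[CH2:3])[O-:6].CC[C:8](C)=[CH2:7]`

The ring to keep in view holds the five reacting atoms at the saddle point, C3, N4, O6, C7 and C8, in this step: `C=CC[N+:4](=[CH2:3])[O-:6].CC[C:8](C)=[CH2:7]>>C=CC[N:4]1[CH2:3][C@:8](C)(CC)[CH2:7][O:6]1`.

Reading the left side: N4 carries the positive charge, a double bond to the methylene carbon C3, the oxygen O6 with the negative charge, and a chain ending in a terminal alkene. That chain stays as drawn on both sides. In the other molecule, C7 is the methylene end of the alkene, and C8 carries a methyl and an ethyl group. Two bonds form: C3-C8 and O6-C7. C3-N4 drops to a single bond, and so does C8-C7. The product has a five-membered ring running N4, C3, C8, C7, O6, with the methyl and the ethyl group both on C8.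

The step drawn here, read from left to right, is a 1,3-dipolar cycloaddition of a nitrone to an alkene.

The saddle point has endo shape, with methyl as the reference group. It and the minima on both sides were optimised at B3LYP-D3(BJ)/def2-SVP, and every other level here is a single point on those geometries. Open questions for later me: how high is the barrier at each level, what does each level give for the reaction energy, and how far does each barrier lie from the one at the level of the optimisation?

Unless the sentence names something else, read every energy as electronic energy at B3LYP-D3(BJ)/def2-SVP in the gas phase and every barrier as measured from the separated molecules.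

Barriers, then. The level of the optimisation itself gives an 11.2 kcal/mol barrier at B3LYP-D3(BJ)/def2-SVP in the gas phase, in electronic energy, above the separated molecules. Keeping the geometries, the calculation arrives at a 17.6 kcal/mol barrier at M06-2X/def2-TZVP//B3LYP-D3(BJ)/def2-SVP in the gas phase, in electronic energy, above the separated molecules. The remaining three levels share a functional and differ in basis set. The opening member of that series has a 13.2 kcal/mol barrier at ωB97X-D/def2-SVP//B3LYP-D3(BJ)/def2-SVP in the gas phase, in electronic energy, above the separated molecules. Its second member has a 17.9 kcal/mol barrier at ωB97X-D/def2-TZVP//B3LYP-D3(BJ)/def2-SVP in the gas phase, in electronic energy, above the separated molecules. The third has a 15.9 kcal/mol barrier at ωB97X-D/6-311+G(d,p)//B3LYP-D3(BJ)/def2-SVP in the gas phase, in electronic energy, above the separated molecules.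

Now the far end of the path, with the ring closed in the product. For the level of the optimisation, the calculation has a -27.9 kcal/mol reaction energy at B3LYP-D3(BJ)/def2-SVP in the gas phase, in electronic energy, between the separate, relaxed molecules of the two sides. The next single point comes to a -30.7 kcal/mol reaction energy at M06-2X/def2-TZVP//B3LYP-D3(BJ)/def2-SVP in the gas phase, in electronic energy, between the separate, relaxed molecules of the two sides. The series with the shared functional opens with a -35.3 kcal/mol reaction energy at ωB97X-D/def2-SVP//B3LYP-D3(BJ)/def2-SVP in the gas phase, in electronic energy, between the separate, relaxed molecules of the two sides. Its second member has a -29.4 kcal/mol reaction energy at ωB97X-D/def2-TZVP//B3LYP-D3(BJ)/def2-SVP in the gas phase, in electronic energy, between the separate, relaxed molecules of the two sides. Its third has a -31.0 kcal/mol reaction energy at ωB97X-D/6-311+G(d,p)//B3LYP-D3(BJ)/def2-SVP in the gas phase, in electronic energy, between the separate, relaxed molecules of the two sides.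

Back to the barrier, for the last question: how far does each level lie from the level of the optimisation? Taking the levels in the same order, set against B3LYP-D3(BJ)/def2-SVP, M06-2X/def2-TZVP//B3LYP-D3(BJ)/def2-SVP raises the barrier, counted from the separated molecules, by 6.4 kcal/mol; both barriers are in electronic energy in the gas phase. Next in line, set against B3LYP-D3(BJ)/def2-SVP, ωB97X-D/def2-SVP//B3LYP-D3(BJ)/def2-SVP raises the barrier, counted from the separated molecules, by 2.0 kcal/mol; both barriers are in electronic energy in the gas phase. Then the second member of the series: set against B3LYP-D3(BJ)/def2-SVP, ωB97X-D/def2-TZVP//B3LYP-D3(BJ)/def2-SVP raises the barrier, counted from the separated molecules, by 6.7 kcal/mol; both barriers are in electronic energy in the gas phase. And for the third member, set against B3LYP-D3(BJ)/def2-SVP, ωB97X-D/6-311+G(d,p)//B3LYP-D3(BJ)/def2-SVP raises the barrier, counted from the separated molecules, by 4.7 kcal/mol; both barriers are in electronic energy in the gas phase.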